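The bonds to be made and broken, one new and two lost, stand in the labelled reaction `C[C:9]1=[C:1](c2cc(F)cc(F)c2)[CH2:3][CH:10]=[CH:8][CH2:4]1>>C[c:9]1[c:1](-c2cc(F)cc(F)c2)[cH:3][cH:10][cH:8][cH:4]1.[H][H]`.

As drawn, from left to right, this step is a loss of dihydrogen from a cyclohexa-1,4-diene to an arene.

On the left stands one molecule, a six-membered carbon ring with two double bonds. Its ring atoms run C9, C1, C3, C10, C8, C4 and back to C9, and the double bonds are C1-C9 and C8-C10. C3 and C4 are the methylene carbons of the ring, each bonded to two hydrogens. They are separated by C1 and C9 along one path and by C10 and C8 along the other. C3 is bonded to C1, which carries a phenyl ring with a fluorine atom at both positions meta to the bond to C1. C4 is bonded to C9, which carries a methyl group. C10 and C8 each carry one hydrogen.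

On the right stand two molecules: the biaryl `C[c:9]1[cH:4][cH:8][cH:10][cH:3][c:1]1-c1cc(F)cc(F)c1`, in which the labelled carbons form a benzene ring, and dihydrogen, `[H][H]`. The new bond is H3-H4, between a hydrogen from C3 and a hydrogen from C4. H3-C3 breaks, and C4-H4 breaks. C3 and C4 each end with one hydrogen, as ring carbons of the arene. C3-C1, C3-C10, C9-C4 and C4-C8, drawn single on the left, gain double-bond character. C1-C9 and C8-C10, drawn double on the left, are ring bonds of the arene on the right.

By reaction energy is meant the difference between the separate, relaxed molecules of the two sides; electronic energies in the gas phase are used throughout; one set of geometries, optimised at B3LYP-D3(BJ)/def2-SVP, serves both levels.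

This step's reaction energy is -2.3 kcal/mol at B3LYP/def2-SVP and -1.0 kcal/mol at B3LYP-D3(BJ)/def2-SVP: the reaction energy shifts by +1.3 kcal/mol.

Within the class, over 117 counted steps, the median shift is +1.3 kcal/mol and eight of ten fall between +1.2 kcal/mol and +1.9 kcal/mol; this step is among those counted and lies inside that span.

With a further step of this class in hand, the class's rule gives its reaction energy at B3LYP-D3(BJ)/def2-SVP as the one at B3LYP/def2-SVP plus 1.3 kcal/mol, give or take 0.6 kcal/mol, that span's farthest reach from its median; that margin is on the change of level alone.

On this step -2.3 kcal/mol plus 1.3 kcal/mol gives -1.0 kcal/mol, which is the value computed at B3LYP-D3(BJ)/def2-SVP to the tenth.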